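In `C/[CH:9]=[N+:2](/C)[O-:1].C/[N:4]=[CH:8]/CC(F)(F)F>>C[C@H:9]1[N:2](C)[O:1][C@H:8](CC(F)(F)F)[N:4]1C`, C9 carries a methyl group and one hydrogen, and N2 carries a methyl group and O1; on the other side, N4 carries a methyl group, and C8 carries one hydrogen and a methylene group bound to a trifluoromethyl group. The step drawn here, read from left to right, is a 1,3-dipolar cycloaddition of a nitrone to an imine. The nitrone is the molecule with C9, N2 and O1: a double bond joins C9 to N2, N2 bears a formal positive charge, and O1 bears a formal negative charge. The imine is the neutral molecule with a double bond between N4 and C8. C9-N4 forms between the carbon of the nitrone and the nitrogen of the imine, and O1-C8 forms between the oxygen of the nitrone and the carbon of the imine. C9-N2 drops to a single bond, and N4-C8 drops to a single bond. The product has no formal charges, and its new ring has five atoms: one oxygen, two nitrogens and two carbons. C9 and C8 are now stereocentres, each drawn with one configuration. One level throughout, B3LYP-D3(BJ)/def2-SVP, gas phase, geometries and harmonic frequencies included; in this class two molecules meet at the saddle point; each barrier is taken from the separated molecules. To the electronic barrier is added the change in zero-point energy, the energy that a molecule's vibrations keep even at absolute zero. In electronic energy the barrier is 14.5 kcal/mol, with zero-point energy 16.5 kcal/mol: this step's correction comes to +2.0 kcal/mol. Among 64 steps of this class the correction runs from +1.6 kcal/mol to +2.2 kcal/mol in four cases of five, with +2.0 kcal/mol as its median; the step told here lies inside that range. An estimate for a further step of the class: its electronic barrier and 2.0 kcal/mol on top, give or take 0.4 kcal/mol; at least four counted steps in five bear that out. Checked on this step itself: 16.5 kcal/mol from the rule, 16.5 kcal/mol from the calculation, a distance of 0.0 kcal/mol, inside the margin.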